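What sits at the reacting atoms as drawn? The reaction is `C1COC([CH2:4][OH:7])O1.COC[N:2]=[CH2:6]>>C1COC([CH:4]=[O:7])O1.COC[NH:2][CH3:6]`. As drawn, from left to right, this step is an uncatalysed transfer of two hydrogens from an alcohol to an imine.

On the alcohol side, C4 bears the hydroxyl group O7-H7, the hydrogen H4 and one further hydrogen. Its fourth bond runs to a ring carbon that stands between the two oxygens of a five-membered ring. On the imine side, N2 carries a methoxymethyl group and is double-bonded to C6, a methylene end with two hydrogens.

Which bonds change, and between which atoms? H4-C4 and O7-H7 break. H4-C6 forms at the carbon end of the imine, and H7-N2 forms at its nitrogen end. C4-O7 rises to a double bond. C6-N2 drops to a single bond.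

What is new in the products? C4 now bears one hydrogen and the double-bonded O7, an aldehyde group on the ring carbon. N2 now bears the former H7, and C6, with the former H4 on it, is a methyl carbon.

Barriers from the separated molecules, in electronic energy, in the gas phase, on geometries optimised at B3LYP-D3(BJ)/def2-SVP. 17.0 kcal/mol at B3LYP-D3(BJ)/def2-SVP, 27.9 kcal/mol at ωB97M-V/def2-TZVP: this step's barrier moves by +10.9 kcal/mol between the two. The median move among 188 steps of its class computed alike is +10.9 kcal/mol; eight of ten are found in the span from +10.1 kcal/mol to +11.8 kcal/mol: this step lies inside that span. The ωB97M-V/def2-TZVP barrier of a next step computed alike is estimated from its B3LYP-D3(BJ)/def2-SVP barrier by adding the class's median, and 0.9 kcal/mol is the allowance: of the steps counted, eight of ten or more bear that out. Before anything is added, this step's two barriers stand 10.9 kcal/mol apart; the median puts the sum at 27.9 kcal/mol, a distance of 0.0 kcal/mol: within the allowance. This step does not belong to the 188 steps counted.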